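Take the two reactants as drawn, `[SiH3:2][C@@H:6]1[CH:5]=[CH:7][CH:9]=[C:4]1c1ccc(Cl)cc1` and `F[C:4]1=[CH:9][CH:7]=[CH:5][C@H:6]1[SiH3:2]`. Each is built on a five-membered ring. Double bonds stand at C4-C9 and C7-C5, and the silyl group sits on C6, the ring carbon between C4 and C5. Where does the silicon go? You can read it off `Clc1ccc([C:4]2=[CH:9][CH:7]=[CH:5][C@H:6]2[SiH3:2])cc1>>Clc1ccc([C@@:4]2([SiH3:2])[CH:6]=[CH:5][CH:7]=[CH:9]2)cc1`: Si2-C4 forms and Si2-C6 breaks, C6-C5 and C9-C7 rise to double bonds, and C4-C9 and C7-C5 drop to single bonds. The fluoro member goes through the same bond changes.

So what differs between the two? One group, on C4: a 4-chlorophenyl group in one member, a fluorine in the other. You see that it stands on the very atom that gains the bond to silicon, right next to the atom that loses it.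

What should that do to the barrier? The forecaster reasoned that the aryl ring would be conjugated with the diene in the reactant and would lose that conjugation once C4 turned tetrahedral. Part of that penalty should already reach the transition state. The forecaster argued that the lone pairs of fluorine would repel the diene electrons in the reactant. Turning C4 tetrahedral should relieve that repulsion, and the transition state should share in the relief. The forecaster concluded that the fluoro member would have the lower barrier, and it guessed a size for the gap.

What follows is electronic energy at ωB97M-V/def2-TZVP on geometries from B3LYP-D3(BJ)/def2-SVP in the gas phase wherever nothing else is named, with each barrier counted from the reactant at its lowest located minimum. The blind forecast that the fluoro member would have the lower barrier does not hold: the barrier in electronic energy above the reactant at its lowest located minimum at ωB97M-V/def2-TZVP//B3LYP-D3(BJ)/def2-SVP in the gas phase for the fluoro member, 18.2 kcal/mol, is higher than that for the 4-chlorophenyl member, 14.5 kcal/mol. As to the size of the gap, the blind forecast of 2.0 kcal/mol for the gap by which the fluoro member would lie below the other, both barriers taken in electronic energy above the reactant at its lowest located minimum at ωB97M-V/def2-TZVP//B3LYP-D3(BJ)/def2-SVP in the gas phase, came out 5.7 kcal/mol too large. Now state the effect of the change itself: the barrier in electronic energy above the reactant at its lowest located minimum at ωB97M-V/def2-TZVP//B3LYP-D3(BJ)/def2-SVP in the gas phase of the 4-chlorophenyl member lies 3.7 kcal/mol below that of the fluoro member.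

Look next at each transition state, and judge for yourself what you see. The bond orders are of Wiberg's kind, in the IAO basis and the charges are IAO charges, at B3LYP-D3(BJ)/def2-SVP. The transition state is central in both members. You start at C4, the atom that carries the change. What charge sits there? The charge on C4 at the transition state of the fluoro member, 0.18 e, is more positive than that at the transition state of the 4-chlorophenyl member, -0.10 e.

Then ask about the two bonds to silicon, Si2-C4 and Si2-C6, and about the atoms Si2 and C6 themselves. How far have the bonds come, and how evenly? The two members are about the same in the mean share of their change in bond order that the two forming and breaking bonds have made, the charge on Si2, the charge on C6 and the synchronicity, all at the transition state.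

Where does the step end, with the silyl group on C4? The reaction energy in electronic energy between the separate, relaxed molecules of the two sides at ωB97M-V/def2-TZVP//B3LYP-D3(BJ)/def2-SVP in the gas phase for the 4-chlorophenyl member, 5.4 kcal/mol, is lower than that for the fluoro member, 8.4 kcal/mol.

One last question: what do the two barriers look like at the level of the geometries? The barrier in electronic energy above the reactant at its lowest located minimum at B3LYP-D3(BJ)/def2-SVP in the gas phase for the fluoro member, 19.8 kcal/mol, is higher than that for the 4-chlorophenyl member, 17.2 kcal/mol.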